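Reading the drawing before anything else. In `C[C:3](F)=[C:7]=O`, C3 carries a methyl group and a fluorine and is double-bonded to C7, and C7 carries the carbonyl oxygen. In `C=[C:6]=[O:9]`, C6 carries a terminal methylene and is double-bonded to O9. Nothing but hydrogens sits on that methylene, and O9 has no other neighbour. Neither molecule has a ring or a formal charge.

Now the drawn product, `C=[C:6]1[O:9][C:7](=O)[C@@:3]1(C)F`. Two bonds form, C3-C6 and C7-O9. C3-C7 drops to a single bond, and so does C6-O9. The product holds a four-membered ring with an exocyclic methylene and a ring carbonyl. C3 ends up with four different neighbours: the methyl carbon, the fluorine, C6 and C7. Note the crosswise pairing: one ketene uses its carbon-carbon double bond and the other its carbon-oxygen double bond.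

The step drawn here, read from left to right, is a [2+2] cycloaddition of two ketenes to a 4-alkylidene beta-lactone (the diketene type).

From the structures one would expect the two new bonds to be unequal partners. The forecaster reasoned that C3 would act as the nucleophilic end of the substituted ketene. It expected the methyl group and the fluorine to make C3 a good donor. It expected the central carbon C6 to be the obvious electrophile. The forecaster reasoned that C3 would approach C6 first and that O9 would swing over to C7 only afterwards. The forecaster concluded that the path would run in two stages through one saddle point. The forecaster judged that the saddle would sit midway in overall progress. The forecaster thought that the two new bonds would pay well and that charge separation at the saddle would cost energy. The forecaster guessed a figure for the barrier from that balance.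

So much for the drawing. Now the calculated path, from the reactant end onward, and two conventions to keep straight before any figure comes in. First, unless something else is named, an energy here is an electronic energy at B3LYP-D3(BJ)/def2-SVP in the gas phase, and a barrier is counted from the complex of the two partners. Second, charges are IAO charges and bond orders are Wiberg bond orders in the IAO basis. The things to track are the distances across the two new bonds and the bond order each one carries.

Where is the top of the climb? The transition state lies at 30% of the stretch of the path in which the bonds change. What matters at that top is the pair of new bonds: at 30% of the stretch of the path in which the bonds change the electronic energy at B3LYP-D3(BJ)/def2-SVP in the gas phase is 18.1 kcal/mol above the complex of the two partners, with C3-C6 at 1.80 Å (bond order 0.53), C7-O9 at 2.59 Å (0.11). Comparing the two, at the transition state, C7-O9 is less advanced than C3-C6. On the position of the saddle point, the blind forecast that the transition state would be central does not hold: judged by how far the bond changes have come, the transition state is early.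

How high is that top? The climb comes out as a barrier of 18.1 kcal/mol in electronic energy above the complex of the two partners at B3LYP-D3(BJ)/def2-SVP in the gas phase. Right beside it stands a barrier of 18.5 kcal/mol in electronic energy above the complex of the two partners at ωB97M-V/def2-TZVP//B3LYP-D3(BJ)/def2-SVP in the gas phase. As for the height, the blind forecast of 27.0 kcal/mol for the barrier in electronic energy above the complex of the two partners at B3LYP-D3(BJ)/def2-SVP in the gas phase came out 8.9 kcal/mol too high.

Do the two new bonds change together, or one after the other? Take each bond's midpoint in turn. C3-C6 is half changed at 28% of the stretch of the path in which the bonds change, and C7-O9 is half changed at 69% of that stretch. The blind forecast that C3-C6 would change before C7-O9 along the path holds: along the path C3-C6 changes before C7-O9.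

Next, the profile as a whole, from one side of the stretch to the other. The forecast that the path would run in two stages does not hold: the path has a single stage.

One more stop for the same two bonds, with the ring in view: at 99% of the stretch of the path in which the bonds change the electronic energy at B3LYP-D3(BJ)/def2-SVP in the gas phase is 19.6 kcal/mol below the complex of the two partners, with C3-C6 at 1.51 Å (bond order 0.94), C7-O9 at 1.43 Å (0.91). The point at 99% of that stretch is not the path's end: its energy stands 13.6 kcal/mol above the minimum at the product end of the path. The calculation gives a reaction energy of -33.2 kcal/mol in electronic energy between the minima at the two ends of the path at B3LYP-D3(BJ)/def2-SVP in the gas phase.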